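`C1CC1[N+:9](=[CH2:2])[O-:8].CC(C)[C:6]#[C:7]C`

Let us start with what the drawing gives us. In the nitrone, C2 is a methylene end doubly bonded to N9, and N9 also carries O8 and a cyclopropyl ring. In the alkyne, C6 bears an isopropyl group and C7 bears a methyl group. Here is the step on the board: `C1CC1[N+:9](=[CH2:2])[O-:8].CC(C)[C:6]#[C:7]C>>CC(C)[C:6]1=[C:7](C)[O:8][N:9](C2CC2)[CH2:2]1`.

The step drawn here, read from left to right, is a 1,3-dipolar cycloaddition of a nitrone to an alkyne.

Two bonds form, C2-C6 and O8-C7, and C2-N9 drops to a single bond. C6-C7 is drawn triple on the left and double on the right. The product holds a five-membered ring of C6, C7, O8, N9 and C2, with the cyclopropyl ring still on N9. At the saddle point the reacting atoms form a ring of five atoms.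

We optimised the saddle point and the minima on both sides at B3LYP-D3(BJ)/def2-SVP, and every other level we take up today is a single point on those geometries. So we have three questions for the board. How high is the barrier at the geometry's own level? What is the reaction energy there? And what do the other two levels give for this one saddle point?

The setting, unless another is named: electronic energy, B3LYP-D3(BJ)/def2-SVP, the gas phase, with a barrier measured from the separated molecules.

For this step the calculation finds a 10.1 kcal/mol barrier in electronic energy above the separated molecules at B3LYP-D3(BJ)/def2-SVP in the gas phase. Beside it we write a reaction energy that comes to -48.5 kcal/mol in electronic energy between the separate, relaxed molecules of the two sides at B3LYP-D3(BJ)/def2-SVP in the gas phase.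

Next on the board is B3LYP/def2-SVP, which keeps the basis set and leaves out the dispersion term. What does this level give us? Our entry for the saddle point is an 18.7 kcal/mol barrier in electronic energy above the separated molecules at B3LYP/def2-SVP//B3LYP-D3(BJ)/def2-SVP in the gas phase. For the two sides we enter a reaction energy that comes to -40.9 kcal/mol in electronic energy between the separate, relaxed molecules of the two sides at B3LYP/def2-SVP//B3LYP-D3(BJ)/def2-SVP in the gas phase. At B3LYP-D3(BJ)/def2-SVP, in electronic energy, the D3(BJ) dispersion term lowers the barrier, counted from the separated molecules, by 8.6 kcal/mol.

Now we change both the functional and the basis set and turn to ωB97X-D/def2-TZVP. What do we write down for this level? The saddle point comes out with a 16.7 kcal/mol barrier in electronic energy above the separated molecules at ωB97X-D/def2-TZVP//B3LYP-D3(BJ)/def2-SVP in the gas phase. Across the step we note a reaction energy that comes to -48.4 kcal/mol in electronic energy between the separate, relaxed molecules of the two sides at ωB97X-D/def2-TZVP//B3LYP-D3(BJ)/def2-SVP in the gas phase. Set against B3LYP-D3(BJ)/def2-SVP, ωB97X-D/def2-TZVP//B3LYP-D3(BJ)/def2-SVP raises the barrier, counted from the separated molecules, by 6.6 kcal/mol; both barriers are in electronic energy in the gas phase.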